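`O=[C:3]1[CH:9]=[C:8](c2ccccc2)[C@H:2]1c1ccncc1`

The bonds to look at are C3-C2, C3-C9, C8-C2 and C9-C8 in this reaction: `O=[C:3]1[CH:9]=[C:8](c2ccccc2)[C@H:2]1c1ccncc1>>O=[C:3]=[CH:9]/[C:8](c1ccccc1)=[CH:2]/c1ccncc1`. The step drawn here, read from left to right, is an electrocyclic ring opening of a cyclobutenone to a vinylketene.

On the left stands `O=C1C=C(c2ccccc2)[C@H]1c1ccncc1`, a cyclobutenone: a four-membered carbon ring with a ketone in it and one double bond between two ring carbons. On the right stands `O=C=C/C(=C/c1ccncc1)c1ccccc1`, an open chain with a ketene at one end and a pyridine ring at the other. The two sides are isomers.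

In the ring, C3 is the carbonyl carbon, bonded to C9 and to C2. C9 carries one hydrogen and is double-bonded to C8. C8 carries a phenyl group. C2 carries one hydrogen and the pyridine ring, attached through the pyridine carbon opposite the nitrogen. C2 is also the one stereocentre of the molecule, drawn with a set configuration.

C3-C2 breaks, and that opens the ring. No new bond appears between atoms that are unbonded on the left. C3-C9 rises to a double bond, which leaves C3 with two neighbours, the oxygen and C9, and a double bond to each. C9-C8 drops to a single bond. C8-C2 rises to a double bond, drawn with a fixed geometry. C2 has three neighbours on the right, C8, its hydrogen and the pyridine ring, and it is no longer a stereocentre.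

By reaction energy is meant the difference between the minima at the two ends of the path; the energies are electronic, in the gas phase; both levels are run on one set of geometries, from B3LYP-D3(BJ)/def2-SVP. This step's reaction energy is 0.4 kcal/mol at B3LYP-D3(BJ)/def2-SVP and 2.5 kcal/mol at ωB97M-V/def2-TZVP, a shift of +2.1 kcal/mol. Among the 127 steps counted for this class, the median shift is +3.3 kcal/mol, with eight of ten between +1.9 kcal/mol and +5.0 kcal/mol; among those counted, this step lies inside that span. For a further step in this class, the class's rule gives its reaction energy at ωB97M-V/def2-TZVP as the one at B3LYP-D3(BJ)/def2-SVP plus 3.3 kcal/mol, give or take 1.7 kcal/mol, that span's farthest reach from its median; the margin tells how well the one level can stand in for the other in this class, not how accurate either is. Worked on this step, 0.4 kcal/mol plus 3.3 kcal/mol makes 3.7 kcal/mol; the calculation at ωB97M-V/def2-TZVP has 2.5 kcal/mol, 1.2 kcal/mol away, inside the margin.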